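`Fc1ccc([N:4]=[N+:9]=[N-:8])cc1.c1cc([C:5]#[CH:7])co1`

Reading this as a synthetic chemist, I start with what hangs on each reacting atom. N4 is the azide nitrogen bonded to the aromatic ring, a phenyl ring with fluorine on the carbon opposite. From N4 the azide runs through the middle nitrogen N9 to N8, its open end. On the other partner, C5 is the alkyne carbon that bears the furan ring, and C7 is the alkyne end with only a hydrogen on it. The step as drawn is `Fc1ccc([N:4]=[N+:9]=[N-:8])cc1.c1cc([C:5]#[CH:7])co1>>Fc1ccc(-[n:4]2[n:9][n:8][c:5](-c3ccoc3)[cH:7]2)cc1`. The step drawn here, read from left to right, is a 1,3-dipolar cycloaddition of an azide to an alkyne.

Two bonds form, N4-C7 and N8-C5. Neither the fluorine nor the furan oxygen is among the atoms that get new bonds. The product carries a new ring of five atoms, three nitrogens and two carbons. In that ring C7 sits between N4 and C5 and keeps its hydrogen, and the furan on C5 stands next to N8. C7-C5 is a triple bond as drawn, and N4-N9 and N9-N8 are both drawn double in the azide.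

Any number needs its terms. Unless something else is named, an energy here is an electronic energy at B3LYP-D3(BJ)/def2-SVP in the gas phase and a barrier is counted from the complex of the two partners. Bond orders are Wiberg bond orders in the IAO basis and charges are IAO charges. Along the path the bonds change in one stage.

How far apart are N4 and C7, and N8 and C5, on the climb? In the calculation, the point at 25% of the stretch of the path in which the bonds change has an electronic energy at B3LYP-D3(BJ)/def2-SVP in the gas phase of 19.4 kcal/mol above the complex of the two partners, with 2.24 Å for N4-C7 (bond order 0.21), 2.27 Å for N8-C5 (0.22).

Where does the transition state lie? The transition state lies at 31% of the stretch of the path in which the bonds change.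

How high is the barrier at that top? The calculation gives a barrier that comes to 19.8 kcal/mol above the complex of the two partners, in electronic energy at B3LYP-D3(BJ)/def2-SVP in the gas phase. Beside it stands a barrier that comes to 23.8 kcal/mol above the complex of the two partners, in electronic energy at ωB97M-V/def2-TZVP//B3LYP-D3(BJ)/def2-SVP in the gas phase.

How far have the bond changes come at the transition state? Judged by how far the bond changes have come at the transition state, 22% on average (under 40% early, over 60% late), the transition state is early; the per cent of the stretch says where it lies on the way, which is another measure.

Past the top, the pairs to watch are again N4 with C7 and N8 with C5. On the computed path, the point at 98% of the stretch of the path in which the bonds change has an electronic energy at B3LYP-D3(BJ)/def2-SVP in the gas phase of 44.2 kcal/mol below the complex of the two partners, with 1.47 Å for N4-C7 (bond order 1.15), 1.42 Å for N8-C5 (1.22).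

The path goes on beyond the point at 98% of that stretch: the energy there is still 21.5 kcal/mol above the minimum at the product end of the path. The calculation finds a reaction energy of -65.7 kcal/mol between the minima at the two ends of the path, in electronic energy at B3LYP-D3(BJ)/def2-SVP in the gas phase.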